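Notes for later, starting at the reactant end of the path, where no bond has started to change yet and both molecules are still whole. One partner is the carbodiimide `CN=C=Nc1ccoc1`, the other is acetic acid, `CC(=O)O`. The labels carry everything here, so the step goes down in full: `C[N:1]=[C:5]=[N:6]c1ccoc1.C[C:9](=[O:7])[OH:3]>>C[NH:1]/[C:5](=[N:6]/c1ccoc1)[O:7][C:9](C)=[O:3]`.

The step drawn here, read from left to right, is an addition of a carboxylic acid to a carbodiimide over a ring of six, giving the O-acylisourea.

Reactant side. The carbodiimide chain runs N1, C5, N6, with N1-C5 and C5-N6 both drawn double and nothing else on C5. N1 bears a methyl group and N6 bears a furan ring. That ring has five atoms, four carbons and one oxygen, and the carbon attached to the nitrogen is separated from the ring oxygen by one ring carbon on the short way round. In the acid, C9 bears a methyl group, a double bond to the carbonyl oxygen O7 and a single bond to the hydroxyl oxygen O3, and O3 carries H3.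

Now the bond changes. Two bonds form and one breaks: N1-H3 forms, C5-O7 forms and O3-H3 breaks, all in the same step. H3 therefore ends on the nitrogen with the methyl group, and the acid reaches C5 through O7, the oxygen drawn double to C9 in the reactant. O7-C9 drops to a single bond and C9-O3 rises to a double bond, so the two oxygens of the acid trade roles: O3 goes from hydroxyl oxygen to carbonyl oxygen, and O7 goes from carbonyl oxygen to the bridge between C9 and C5. On the carbodiimide side, N1-C5 drops to a single bond, while C5-N6 is drawn double at both ends of the step.

Product side. N1 bears its methyl group, the former H3 and C5. C5 is bonded to N1, N6 and O7. N6 carries no hydrogen and stays attached to the furan ring, so one of the two nitrogens has gained a hydrogen and the other has not. C9 bears its methyl group still. The furan ring and both methyl groups stay as drawn, with no bond in them forming or breaking.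

Energies are electronic, at B3LYP-D3(BJ)/def2-SVP in the gas phase, counted from the complex of the two partners; how far a bond has come means the share made of its change in Wiberg bond order between the path's two ends. This step's barrier is 15.3 kcal/mol and its reaction energy -8.7 kcal/mol. At the saddle point N1-H3 measures 1.20 Å (bond order 0.51), C5-O7 measures 2.08 Å (bond order 0.24) and O3-H3 measures 1.29 Å (bond order 0.36). There the three forming and breaking bonds have come 45% of their way on the mean; in its class, 47 steps computed alike, the median is 48% and eight of ten lie between 43% and 51%: this step lies inside that span. Cut in two at their median reaction energy, -5.9 kcal/mol, these steps part so: the more downhill half has its saddle points at a median of 47%, the other half at 50%: in this class the bonds have come less far at the saddle points of the more downhill steps; this step is of the more downhill half. Its class beside two others computed alike, in the order of their median reaction energies; each gives that median and the median of how far the bonds have come at the saddle points: 204 steps of the kind a 1,3-dipolar cycloaddition of an azide to an alkyne: -66.6 kcal/mol, 22%; 680 steps of the kind a 1,3-dipolar cycloaddition of a diazo compound to an alkene: -23.1 kcal/mol, 34%; this step's own class, 47 steps: -5.9 kcal/mol, 48%. Eight of ten or more of the steps of this step's class keep within 5 points of its median; allow for as much on a next step of the class; less far the more downhill that next step is. At the more reliable ωB97M-V/def2-TZVP the median reaction energy for the 1,3-dipolar cycloaddition of a diazo compound to an alkene would be about -31 kcal/mol in place of -23.1 kcal/mol.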